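How close does a forecast made from the drawn structures alone come to the calculated transition state of this step?

Let us start with what the forecaster had in hand. It could see the structures, the bonds that change, the level and the medium, and it could see no number of the calculation. This is the step as drawn: `C[c:8]1[n:7][n:3][cH:11][n:9][n:6]1.C[CH:5]=[CH2:1]>>C[C@:8]12[N:7]=[N:3][C@H:11]([N:9]=[N:6]1)[CH2:1][C@@H:5]2C`. As drawn, from left to right, this step is a Diels-Alder reaction of an azine with an alkene. Partner A is `C[c:8]1[n:7][n:3][cH:11][n:9][n:6]1`, which bears N3, N6, N7, C8, N9 and C11, and partner B is `[CH2:1]=[CH:5]C`, which bears C1 and C5.

Now read the drawing slowly. C8 bears a methyl group and C11 a hydrogen. C5 bears the methyl group of partner B, and C1 is its methylene end. Two bonds form, C8-C5 and C11-C1, while C5-C1 drops to a single bond and N6-N9 and N7-N3 rise to double bonds.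

From this the forecaster reasoned that partner B should donate electrons into partner A. It thought that C1 should be the more nucleophilic end of partner B. It argued that the methyl group on C8 should donate slightly into the ring, leaving C11 the more electrophilic carbon. The forecaster inferred that C8-C5 would suffer a weaker electronic match. It expected C11-C1 to be clearly shorter than C8-C5 at the transition state. The forecaster judged the carbons of partner A strongly activated and partner B only weakly activated. It expected a barrier below that of an unactivated diene, with the two methyl groups pushing it in opposite directions. The forecaster pictured partly formed bonds and largely intact pi systems, and it concluded that the transition state would be central.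

Now to the calculation, beginning with the shape of the path. The path runs in one stage. The saddle point has a single imaginary frequency of 466i cm-1.

Take C8 and C5 at that point. The optimised structure has a C8-C5 distance of 2.25 Å at the transition state. The forecast of 2.45 Å for C8-C5 came out 0.20 Å too long.

Now take C11 and C1, where the optimised structure has a C11-C1 distance of 2.07 Å. The forecast of 2.20 Å for C11-C1 came out 0.13 Å too long, which counts as a hit.

For scale, the finished bonds come to a C8-C5 distance of 1.57 Å at the product end of the path and a C11-C1 distance of 1.55 Å.

How far have the bonds come by then? We need a measure for that question: by bond order is meant the Wiberg bond order in the IAO basis, by charge the IAO charge, at B3LYP-D3(BJ)/def2-SVP. The two new contacts stand at C8-C5 with a bond order of 0.32 at the transition state and C11-C1 with a bond order of 0.41. The bonds already present show N6-N9 with a bond order of 1.59, N7-N3 with a bond order of 1.61 and C5-C1 with a bond order of 1.49. C8-C5 has made 34% of its change in bond order, and C11-C1 has made 43% of its change in bond order. On average the two forming bonds stand at 39% of their change in bond order. The blind forecast that the transition state would be central does not hold: the transition state is early.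

That leaves the energy. As a convention for what follows, unless something else is named, an energy here is an electronic energy with zero-point energy at M06-2X/def2-TZVP on geometries from B3LYP-D3(BJ)/def2-SVP in the gas phase, and a barrier is counted from the complex of the two partners. For the whole step the calculation gives a -15.3 kcal/mol reaction energy in electronic energy with zero-point energy between the minima at the two ends of the path at M06-2X/def2-TZVP//B3LYP-D3(BJ)/def2-SVP in the gas phase.

How high is the climb, and what goes into it? One cost is 20.1 kcal/mol of electronic energy to distort partner A into its transition-state shape at B3LYP-D3(BJ)/def2-SVP in the gas phase. The second cost is 10.0 kcal/mol of electronic energy to distort partner B into its transition-state shape at B3LYP-D3(BJ)/def2-SVP in the gas phase. Against these stands an electronic interaction energy of -20.4 kcal/mol between the two distorted partners at the transition state at B3LYP-D3(BJ)/def2-SVP in the gas phase. The 20.1 kcal/mol of electronic energy to distort partner A, the 10.0 kcal/mol of electronic energy to distort partner B and the electronic interaction energy of -20.4 kcal/mol between them add up to the barrier of 9.7 kcal/mol in electronic energy above the separated molecules at B3LYP-D3(BJ)/def2-SVP in the gas phase.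

The climb from the complex comes out as a barrier of 18.6 kcal/mol in electronic energy with zero-point energy above the complex of the two partners at M06-2X/def2-TZVP//B3LYP-D3(BJ)/def2-SVP in the gas phase. The blind forecast of 21.0 kcal/mol for the barrier in electronic energy with zero-point energy above the complex of the two partners at M06-2X/def2-TZVP//B3LYP-D3(BJ)/def2-SVP in the gas phase came out 2.4 kcal/mol too high.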